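A: Here is `O=[C:3](O)[c:4]1n(Cc2cc(F)ccc2F)c2ccc(Cl)c[c:2]2[c:5]1-[c:1]1[c:6](O)ccc[cH:8]1`, compound P. Begin at the far end, on the benzene ring with its fluorine atoms. A methylene carbon links that ring to the indole nitrogen. Next to the nitrogen stands C4, which holds the carboxylic acid through C3. After C4 comes C5, and C5-C1 carries a phenol ring. The chlorine sits away on the benzene part of the indole.

B: My molecule is `COc1ccccc1-n1c[c:15]([CH:16]=O)[c:11](-[c:13]2[c:10](O)ccc3c(C)cc(=O)[o:14][c:12]32)[n:9]1`, compound Q. Begin at its methoxyphenyl end. That ring sits on a nitrogen of a pyrazole. Walking round the pyrazole, we pass a ring carbon with its hydrogen, then C15 with its formyl group, then C11. From C11, the bond C11-C13 reaches a coumarin, whose pyrone ring carries a methyl group.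

A: The step, each time, is the passage of two linked aromatic rings through one plane.

B: What is alike at the two axes? Each joins a ring holding nitrogen to a benzene ring with a hydroxy group beside the axis. What differs is the place of the fusion: in compound P it lies on the nitrogen ring, and in compound Q on the benzene ring.

A: Now the calculation. The source of both geometries and energies is a neural network potential, OrbMol v2.

B: Take the first axis. Around C5-C1 of compound P, C2 belongs to a fused ring, C4 bears an acyl carbon, C8 bears a hydrogen and C6 bears a hydroxy group Which neighbours pair off?

A: At the top C4 of compound P faces C8 and C2 faces C6. At the top the twist of one ring against the other of compound P comes to 3°; it is about 60° at the outset and about 75° at the finish. On the edge where C4 of compound P faces C8, the closest contact at the top is C3···H8 at 2.13 Å.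

B: What does the acid group do?

A: A turn about C3-C4 of compound P comes with the motion

B: What does crossing cost?

A: The zero is the starting form, in gas-phase electronic energy. Crossing takes a climb of 15.7 kcal/mol to the saddle point for compound P. Each barrier comes from one starting conformer only. The end minus the start of compound P is 0.1 kcal/mol, too little to call one the lower

B: Now the second axis. Around C11-C13 of compound Q, C10 bears a hydroxy group, C12 belongs to a fused ring, C15 bears an acyl carbon and N9 is bare. At the top C15 of compound Q faces C12 and N9 faces C10. The twist about C11-C13 of compound Q is about 40° at the outset, 3° at the top and about 40° at the finish. On the edge where C15 of compound Q faces C12, the closest contact at the top is H16···O14 at 2.15 Å.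

A: Each molecule has a single computed transition state here, and more may exist. What is the price here?

B: The passage costs a 3.9 kcal/mol barrier for compound Q. End minus start of compound Q is 0.5 kcal/mol, too little to call one the lower

A: The potential was built to copy ωB97M-V with def2-TZVPD. Both barriers come from that one source.

B: Set them side by side.

A: From compound Q to compound P the barrier goes up by 11.8 kcal/mol.

B: Keep the whole drawings in view when reading that figure. These molecules differ in more than the groups beside the axis.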